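In `C[C:9]#[N+:3][CH-:5]/[C:4](C)=[C:8](/C1OCCO1)[CH3:7]>>C/[CH:9]=[N:3]/[CH:5]=[C:4](/C)[C:8](C1OCCO1)=[CH2:7]`, a methyl group sits on C9, and C9 is triple-bonded to N3, which carries the formal positive charge. C5 bears one hydrogen and the formal negative charge, and it links N3 to C4. C4 carries a second methyl group and a double bond to C8. C8 holds the methyl carbon C7, which bears H7, and a five-membered dioxolane ring, joined through the ring carbon that stands between its two oxygen atoms.

The step drawn here, read from left to right, is a [1,6] shift of hydrogen from a methyl group, cis to the dipole on the far carbon of the vinyl group, to the nitrile carbon of a C-vinyl nitrile ylide, giving a 2-azatriene.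

Which bonds does the drawing change? H7-C7 breaks and H7-C9 forms. C7-C8 rises to a double bond, C8-C4 drops to a single bond, and C4-C5 rises to a double bond.

What is new in the product? It carries no formal charge. C9 now bears a hydrogen beside its methyl group and has a double bond to N3, and C7 is a methylene end.

Gas phase, electronic energies, barriers from the reactant at its lowest located minimum; the geometries come from B3LYP-D3(BJ)/def2-SVP.

This step's barrier reads 16.0 kcal/mol at M06-2X/def2-TZVP and 14.8 kcal/mol at ωB97M-V/def2-TZVP, a move by -1.2 kcal/mol.

The moves of 166 steps computed alike in its class have the median -1.0 kcal/mol; eight of ten are found in the span from -1.5 kcal/mol to -0.7 kcal/mol: this step lies inside that span.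

The ωB97M-V/def2-TZVP barrier of a next step computed alike is estimated from its M06-2X/def2-TZVP barrier by adding the class's median, and 0.5 kcal/mol is the allowance: of the steps counted, eight of ten or more bear that out.

By themselves this step's two barriers differ by 1.2 kcal/mol; once the median is added the distance is 0.2 kcal/mol (the sum: 15.0 kcal/mol): within the allowance.

None of the 166 steps counted is this step.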